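`F[C:8][F:5].CC[C:9]#[C:6]C[Si](C)(C)C`

On the left of the board we have C8, a carbon that holds two fluorine atoms and nothing else. Beside it stands an alkyne: C9 carries an ethyl group, and C6 carries a methylene that holds a trimethylsilyl group. We write the step as `F[C:8][F:5].CC[C:9]#[C:6]C[Si](C)(C)C>>CC[C:9]1=[C:6](C[Si](C)(C)C)[C@:8]1(F)[F:5]`. As drawn, from left to right, this step is an addition of a singlet carbene to an alkyne (a cyclopropene forms). Two bonds form, C8-C9 and C8-C6. C9-C6 is drawn triple on the left and double on the right. The ring drawn on the right has three atoms.

What should these groups do? One would expect the fluorine lone pairs to feed the empty p orbital of C8 and leave an electrophilic but sluggish carbene. The addition should therefore need a barrier above the complex of the two partners. The forecaster argued that the carbon-silicon bond next to C6 would deliver electron density into the alkyne. It expected C8 to bond to C6 first, while C9 would carry a partial positive charge. It concluded that C8-C9 would complete only after the transition state. The forecaster expected the addition to release energy, so the transition state should sit early. The path should pass through one transition state in a single stage, with no hidden intermediate.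

Now we take the path from the reactant end. Unless something else is named, an energy here is an electronic energy at B3LYP-D3(BJ)/def2-SVP in the gas phase, and a barrier is counted from the complex of the two partners. The bond orders are of Wiberg's kind, in the IAO basis. Our eyes stay on C8-C9 and C8-C6. At 3% of the stretch of the path in which the bonds change the electronic energy at B3LYP-D3(BJ)/def2-SVP in the gas phase is 2.0 kcal/mol above the complex of the two partners, with C8-C9 at 2.71 Å (bond order 0.09), C8-C6 at 2.53 Å (0.10).

Where does the transition state lie? The transition state lies at 37% of the stretch of the path in which the bonds change. For its height the calculation gives a barrier of 10.8 kcal/mol in electronic energy above the complex of the two partners at ωB97M-V/def2-TZVP//B3LYP-D3(BJ)/def2-SVP in the gas phase. On the path's own profile we read a barrier of 6.1 kcal/mol in electronic energy above the complex of the two partners at B3LYP-D3(BJ)/def2-SVP in the gas phase. The blind forecast of 10.0 kcal/mol for the barrier in electronic energy above the complex of the two partners at B3LYP-D3(BJ)/def2-SVP in the gas phase came out 3.9 kcal/mol too high.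

How far have the two forming bonds moved at that saddle point? The blind forecast that the transition state would be early holds: the two forming bonds have made 33% of their change in bond order at the transition state, on average: by that measure (under 40% early, over 60% late) it is early; where it lies on the way, in per cent of the stretch, is another measure.

Do C8-C9 and C8-C6 change together or one after the other? The blind forecast that C8-C6 would change before C8-C9 along the path has the numbers leaning in its favour: those near the start and the close of the stretch put C8-C6 ahead, though not by enough on every measure for a firm call.

Regarding the shape of the whole path, the forecast that the path would run in one stage holds: the path has a single stage.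

Then we return to C8-C9 and C8-C6 near the close of the stretch. At 98% of the stretch of the path in which the bonds change the electronic energy at B3LYP-D3(BJ)/def2-SVP in the gas phase is 25.7 kcal/mol below the complex of the two partners, with C8-C9 at 1.63 Å (bond order 0.88), C8-C6 at 1.42 Å (1.04). The point at 98% of that stretch is not the path's end: its energy stands 27.6 kcal/mol above the minimum at the product end of the path. Over the whole step we have a -53.3 kcal/mol reaction energy in electronic energy between the minima at the two ends of the path at B3LYP-D3(BJ)/def2-SVP in the gas phase.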